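The bonds to be made in `C[C:3](Cl)=[C:2]=O.O=[C:8]=[CH:9]Br>>C[C@:3]1(Cl)[C:2](=O)[C@H:9](Br)[C:8]1=O` are C3-C8 and C2-C9, and C3-C2 and C9-C8 each drop to a single bond.

The step drawn here, read from left to right, is a [2+2] cycloaddition of two ketenes to a cyclobutane-1,3-dione.

What are the two molecules? The one on the left, `C[C:3](Cl)=[C:2]=O`, has two double bonds in a row, one joining C3 to C2 and one joining C2 to oxygen. C3 bears a methyl group and a chlorine atom. C2 bears nothing beyond those two double bonds. The partner, `O=[C:8]=[CH:9]Br`, has the same arrangement: one double bond joins C9 to C8, and another joins C8 to oxygen. C9 bears a hydrogen atom and a bromine atom, and C8 bears nothing beyond its two double bonds.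

Which atoms pair up? Each new bond joins the substituted end of one ketene to the central carbon of the other. C3, the end with the methyl group and the chlorine atom, is bonded to C8, the central carbon of the partner. C9, the end with the hydrogen and bromine atoms, is bonded to C2, the central carbon of the left-hand molecule. The pairing is crosswise: the drawn product has no bond between C3 and C9, and none between C2 and C8.

What stays as it was? The double bonds from C2 and from C8 to oxygen are drawn in the reactants and in the product. No atom leaves, and every substituent remains on its carbon.

What is new in the product? It is `C[C@:3]1(Cl)[C:2](=O)[C@H:9](Br)[C:8]1=O`, a four-membered ring of carbon atoms in which the two carbonyl carbons, C2 and C8, stand opposite each other. The two remaining ring positions, C3 and C9, are now stereocentres, and the product is drawn with a defined configuration at each.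

In this class two molecules meet at the saddle point; level, geometries and harmonic frequencies: B3LYP-D3(BJ)/def2-SVP; ideal gases, 298.15 K, 1 atm each; barriers count from the separated molecules.

From electronic to Gibbs free energy a barrier adds three changes: zero-point energy, thermal enthalpy, and entropy times minus the temperature.

The barrier goes from 8.9 kcal/mol in electronic energy to 22.4 kcal/mol in free energy: by +13.5 kcal/mol.

By itself the entropy term is +13.1 kcal/mol: two molecules that moved freely are one unit at the saddle point, and that motion is now vibration.

Over 99 counted reactions of the class: a median of +13.8 kcal/mol, +12.9 kcal/mol to +14.7 kcal/mol for four in five; here it lies inside that range.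

Adding 13.8 kcal/mol to the electronic barrier of each of these reactions gave the one in free energy to within 0.9 kcal/mol in at least four cases in five: the margin to keep.

For this reaction the sum is 22.7 kcal/mol, the computed barrier 22.4 kcal/mol: a gap of 0.3 kcal/mol, inside the margin.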